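Follow the step `C[C:4]1=[C:6](OC(F)(F)F)[N:3](C)[C:5](=[O:9])[C:1]1=O>>C[C:4](/[C:6](OC(F)(F)F)=[N:3]/C)=[C:1]=O.[C-:5]#[O+:9]` along its path, and state how high its barrier stands and where its transition state lies.

The reactant is a five-membered ring. N3 carries a methyl group and stands between C6 and C5. C5 carries O9 as a carbonyl group, and its neighbour C1 is a second carbonyl carbon. C4 carries a methyl group and is double-bonded to C6, and C6 carries the trifluoromethoxy group. Two bonds break, N3-C5 and C5-C1, so C5 leaves the ring with O9 as carbon monoxide. N3-C6 rises to a double bond, C1-C4 rises to a double bond, C5-O9 rises to a triple bond and C4-C6 drops to a single bond. In the open chain, C1 keeps its oxygen and C4 keeps its methyl group, while N3 keeps its methyl group and C6 keeps the trifluoromethoxy group.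

The step drawn here, read from left to right, is a loss of carbon monoxide from a pyrrole-2,3-dione to an imidoylketene.

From the structures one would expect the two breaking bonds to differ. The forecaster reasoned that C5-C1 would be a weak bond between two carbonyl carbons. The forecaster thought that stretching it would set up the ketene at C1. It also reasoned that the electron pair left on C5 would become the lone pair of the leaving carbon monoxide. The forecaster argued that N3-C5 would be stiffened by donation from the nitrogen lone pair. That bond should give way only after C5-C1, once the lone pair was being redirected into the new double bond between N3 and C6. The forecaster therefore expected C5-C1 to change before N3-C5. The forecaster pictured a path in two stages with N3-C5 breaking in the second stage beyond a single saddle point. The forecaster assumed that the step would be close to thermoneutral. The transition state would then be central. The forecaster judged that the trifluoromethoxy group would slightly disfavour positive character at C6 and that the methyl group on N3 would donate. With these two effects the barrier should fall in the range the forecaster thought usual for thermal losses of carbon monoxide from rings with two adjacent carbonyl groups.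

Turning to the calculation, the level is B3LYP-D3(BJ)/def2-SVP in the gas phase and the energies are given in electronic energy, unless something else is named; a barrier is counted from the minimum at the reactant end of the path. Bond orders are Wiberg bond orders in the IAO basis.

Where does the transition state lie? The transition state lies at 56% of the stretch of the path in which the bonds change. What do the two breaking bonds look like at that point? At 56% of the stretch of the path in which the bonds change the electronic energy at B3LYP-D3(BJ)/def2-SVP in the gas phase is 43.6 kcal/mol above the minimum at the reactant end of the path, with N3-C5 at 2.13 Å (bond order 0.28), C5-C1 at 2.19 Å (0.28). This climb comes out as a barrier of 43.6 kcal/mol in electronic energy above the minimum at the reactant end of the path at B3LYP-D3(BJ)/def2-SVP in the gas phase. Beside it stands a barrier of 42.0 kcal/mol in electronic energy above the minimum at the reactant end of the path at ωB97M-V/def2-TZVP//B3LYP-D3(BJ)/def2-SVP in the gas phase. The blind forecast of 36.0 kcal/mol for the barrier in electronic energy above the minimum at the reactant end of the path at B3LYP-D3(BJ)/def2-SVP in the gas phase lies 7.6 kcal/mol under the calculated value.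

As to the place of the saddle point, the blind forecast that the transition state would be central does not hold: judged by how far the bond changes have come, the transition state is late.

Do the two breaking bonds change one after the other? The forecast that C5-C1 would change before N3-C5 along the path stays open: the calculation does not settle it.

The next place to look at is the far side of the saddle point, again with the same two bonds in view. What remains of them there? At 98% of the stretch of the path in which the bonds change the electronic energy at B3LYP-D3(BJ)/def2-SVP in the gas phase is 38.9 kcal/mol above the minimum at the reactant end of the path, with N3-C5 at 2.52 Å (bond order 0.10), C5-C1 at 2.73 Å (0.04).

The point at 98% of that stretch is not the path's end: its energy stands 5.7 kcal/mol above the minimum at the product end of the path. The step has a 33.2 kcal/mol reaction energy in electronic energy between the minima at the two ends of the path at B3LYP-D3(BJ)/def2-SVP in the gas phase. At this level the step runs further uphill than the nearly thermoneutral one that the forecaster assumed.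

What shape does the whole path have? The blind forecast that the path would run in two stages does not hold: the path has a single stage. This step's reaction energy is better taken from ωB97M-V/def2-TZVP, which on the same geometries gives +25.0 kcal/mol.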